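The bonds to make in `C1[CH:2]=[CH:9][CH:5]=[CH:1]1.COC(=O)[C:6](SC)=[CH2:7]>>COC(=O)[C@@:6]1(SC)[C@@H:1]2C[C@@H:2]([CH:9]=[CH:5]2)[CH2:7]1` are C2-C7 and C1-C6, and both are new. C7-C6 drops to a single bond, C2-C9 and C5-C1 each drop to a single bond, and C9-C5 rises to a double bond. C6 carries the ester group and the methylthio group on both sides of the arrow, C7 is the methylene end of the alkene, and the saturated carbon of the five-membered ring ends up as the bridge between C1 and C2. As drawn, from left to right, this step is a Diels-Alder reaction. At the transition state the reacting atoms form a ring of six atoms, and the shape is endo, with the ester carbonyl group s-cis to the reacting C7-C6 double bond.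

As someone who makes molecules, I want one figure for this step. So how high is the barrier? And when a barrier is quoted for this one saddle point, which number is meant? What does each kind of energy give, what does another method give on the same structures, and what do different surroundings do to the figure?

Let me take these in turn. Throughout, energies are given in electronic energy at ωB97M-V/def2-TZVP//B3LYP-D3(BJ)/def2-SVP in the gas phase and a barrier is counted from the separated molecules, unless something else is named. On that convention the calculation gives a barrier of 11.3 kcal/mol above the separated molecules, in electronic energy at ωB97M-V/def2-TZVP//B3LYP-D3(BJ)/def2-SVP in the gas phase. That is the starting figure, and the other kinds of energy come one at a time. Next in line stands a barrier of 13.1 kcal/mol above the separated molecules, in electronic energy with zero-point energy at ωB97M-V/def2-TZVP//B3LYP-D3(BJ)/def2-SVP in the gas phase. Then comes a barrier of 12.5 kcal/mol above the separated molecules, in enthalpy at ωB97M-V/def2-TZVP//B3LYP-D3(BJ)/def2-SVP in the gas phase. The step to free energy brings a barrier of 26.0 kcal/mol above the separated molecules, in free energy (harmonic, 1 atm) at ωB97M-V/def2-TZVP//B3LYP-D3(BJ)/def2-SVP in the gas phase. The barrier, counted from the separated molecules, rises by 14.7 kcal/mol when free energy (harmonic, 1 atm) takes the place of electronic energy at B3LYP-D3(BJ)/def2-SVP in the gas phase.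

Soft vibrations can get a treatment of their own. The treatment of low modes after Grimme gives each vibration an entropy between that of a harmonic oscillator and that of a free rotor, closer to the rotor the softer the vibration, while zero-point energy and enthalpy stay harmonic. That treatment brings a barrier of 26.4 kcal/mol above the separated molecules, in free energy (low modes after Grimme, 1 atm) at ωB97M-V/def2-TZVP//B3LYP-D3(BJ)/def2-SVP in the gas phase. The standard state is the remaining choice, and it gives a barrier of 24.1 kcal/mol above the separated molecules, in free energy (harmonic, 1 M) at ωB97M-V/def2-TZVP//B3LYP-D3(BJ)/def2-SVP in the gas phase, and with the low modes treated, a barrier of 24.5 kcal/mol above the separated molecules, in free energy (low modes after Grimme, 1 M) at ωB97M-V/def2-TZVP//B3LYP-D3(BJ)/def2-SVP in the gas phase.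

Now keep the structures and swap the method. Level after level on the same structures (the saddle point and the minima on both sides, from B3LYP-D3(BJ)/def2-SVP), the barrier in electronic energy above the separated molecules in the gas phase reads 5.8 kcal/mol at B3LYP-D3(BJ)/def2-SVP, 9.4 kcal/mol at M06-2X/6-311+G(d,p), 7.8 kcal/mol at M06-2X/6-31G(d) and 11.3 kcal/mol at ωB97M-V/def2-TZVP. Two of those entries can be held against the first one. With B3LYP-D3(BJ)/def2-SVP as the reference, M06-2X/6-311+G(d,p)//B3LYP-D3(BJ)/def2-SVP gives a barrier, counted from the separated molecules, that is 3.6 kcal/mol higher, in electronic energy in the gas phase. With B3LYP-D3(BJ)/def2-SVP as the reference, M06-2X/6-31G(d)//B3LYP-D3(BJ)/def2-SVP gives a barrier, counted from the separated molecules, that is 2.0 kcal/mol higher, in electronic energy in the gas phase.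

The surroundings come last. At B3LYP-D3(BJ)/def2-SVP, in electronic energy, a conductor-like polarizable continuum model of acetonitrile in place of the gas phase moves the barrier, counted from the separated molecules, by 0.1 kcal/mol: the two values count as about the same. At B3LYP-D3(BJ)/def2-SVP, in electronic energy, the SMD (solvation model based on density) continuum model of acetonitrile in place of the gas phase moves the barrier, counted from the separated molecules, by 0.8 kcal/mol: the two values count as about the same. The next pair has the same form. At B3LYP-D3(BJ)/def2-SVP, in electronic energy, a conductor-like polarizable continuum model of toluene in place of the gas phase moves the barrier, counted from the separated molecules, by 0.1 kcal/mol: the two values count as about the same. At B3LYP-D3(BJ)/def2-SVP, in electronic energy, the SMD (solvation model based on density) continuum model of toluene in place of the gas phase moves the barrier, counted from the separated molecules, by 0.9 kcal/mol: the two values count as about the same.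

The path also has a reaction energy that comes to -21.8 kcal/mol between the minima at the two ends of the path, in electronic energy at B3LYP-D3(BJ)/def2-SVP in the gas phase. The step ends with a reaction energy that comes to -26.2 kcal/mol between the minima at the two ends of the path, in electronic energy at ωB97M-V/def2-TZVP//B3LYP-D3(BJ)/def2-SVP in the gas phase.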